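Which bonds change in the step `N#CC[C@H:6]1[CH:4]=[CH:1][CH2:5][O:3][C:2]1=O>>N#CC/[CH:6]=[CH:4]\[CH:1]=[CH2:5].O=[C:2]=[O:3]`, and what stands at its reacting atoms on each side?

C6-C2 and C5-O3 are the two bonds that have to break, and no new bond joins atoms that are apart in the reactant. As drawn, from left to right, this step is a retro-hetero-Diels-Alder loss of carbon dioxide from a 3,6-dihydro-2-pyranone to a diene.

The reactant is one ring of six atoms, five carbons and one oxygen, with a cyanomethyl side chain. Its ring runs from the carbonyl carbon C2 through C6, C4, C1 and C5 to the ring oxygen O3, which closes back onto C2. C2 also bears the carbonyl oxygen outside the ring. C6 is a stereocentre with one hydrogen and the cyanomethyl group, C4-C1 is the ring double bond, and C5 is a methylene carbon bonded to O3.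

On the product side stand two molecules. The first is an open chain of C6, C4, C1 and C5: C6-C4 rises to a double bond, C1-C5 rises to a double bond, and C4-C1 drops to a single bond. C5 is now a methylene end, and the cyanomethyl group and C1 are drawn on the same side of the C6-C4 double bond. The second molecule is carbon dioxide, where O3-C2 rises to a double bond.

All energies are electronic energies in the gas phase; each reaction energy is taken between the separate, relaxed molecules of the two sides; both levels are run on one set of geometries, from B3LYP-D3(BJ)/def2-SVP. This step's reaction energy is -4.2 kcal/mol at B3LYP/def2-SVP and 2.2 kcal/mol at B3LYP-D3(BJ)/def2-SVP: a shift of +6.4 kcal/mol; the two levels give the reaction energy opposite signs. Over 492 counted steps of this class, the same change of level shifts the reaction energy by +4.3 kcal/mol in the median, by +3.6 kcal/mol to +5.9 kcal/mol in eight of ten; this step is among those counted and lies over that span. Given a further step of the class, the class's rule gives that step's reaction energy at B3LYP-D3(BJ)/def2-SVP as the one at B3LYP/def2-SVP plus 4.3 kcal/mol, usually to within 1.6 kcal/mol (how far that span reaches from its median); the margin is on the shift between the two levels alone, not on how accurate either level is. On this step: -4.2 kcal/mol plus 4.3 kcal/mol gives 0.1 kcal/mol, where B3LYP-D3(BJ)/def2-SVP gives 2.2 kcal/mol; the difference, 2.1 kcal/mol, is outside the margin.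

How often such an estimate holds was counted on some computed cases of the class; for further cases it may hold less often.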